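What can be read off the drawings before any energy is known? In `CC(=O)[CH:5]=[N+:2]=[N-:4]` the carbon C5 bears an acetyl group and a hydrogen and is joined to N2, which carries N4 at the end of the chain. In `CS/[CH:8]=[CH:1]/C` C8 bears a methylthio group and C1 a methyl group. The product `CS[C@@H:8]1[C@H:5](C(C)=O)[N:2]=[N:4][C@H:1]1C` is a ring in which C5-C8 forms and N4-C1 forms, while C8-C1 and C5-N2 each drop to a single bond.

How high should the climb be? The forecaster reasoned that the acetyl group draws electron density out of the diazo unit and stabilises the reactant, so that the barrier should exceed that of an unsubstituted diazoalkane. It thought the sulfide alkene only weakly activated, and it expected the substituents at the bond-forming carbons to add some cost. For the reaction energy the forecaster argued that trading two pi bonds for two sigma bonds should release much energy, and that the lost conjugation should trim the gain.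

A number needs a convention before it means anything: barriers are counted from the separated molecules; unless something else is named they are given in electronic energy, in the gas phase, at ωB97M-V/def2-TZVP//B3LYP-D3(BJ)/def2-SVP. For this saddle point, a ring of five reacting atoms, the calculation finds a barrier in electronic energy above the separated molecules at ωB97M-V/def2-TZVP//B3LYP-D3(BJ)/def2-SVP in the gas phase that comes to 23.5 kcal/mol. On the height: the blind forecast of 19.0 kcal/mol for the barrier in electronic energy above the separated molecules at ωB97M-V/def2-TZVP//B3LYP-D3(BJ)/def2-SVP in the gas phase lies 4.5 kcal/mol under the calculated value. The two sides of the step are linked by a -29.0 kcal/mol reaction energy in electronic energy between the separate, relaxed molecules of the two sides at ωB97M-V/def2-TZVP//B3LYP-D3(BJ)/def2-SVP in the gas phase. The blind forecast of -28.0 kcal/mol for the reaction energy in electronic energy between the separate, relaxed molecules of the two sides at ωB97M-V/def2-TZVP//B3LYP-D3(BJ)/def2-SVP in the gas phase lies 1.0 kcal/mol over the calculated value and counts as a hit.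

Which kind of energy is meant? Zero-point energy is the vibrational energy that a molecule keeps even in its lowest state. Once it is included, going from electronic energy to electronic energy with zero-point energy at B3LYP-D3(BJ)/def2-SVP in the gas phase raises the barrier, counted from the separated molecules, by 1.3 kcal/mol. One kind further, going from electronic energy to enthalpy at B3LYP-D3(BJ)/def2-SVP in the gas phase moves the barrier, counted from the separated molecules, by 0.6 kcal/mol, which counts as about the same. The free-energy count yields a barrier in free energy (harmonic, 1 atm) above the separated molecules at ωB97M-V/def2-TZVP//B3LYP-D3(BJ)/def2-SVP in the gas phase that comes to 38.4 kcal/mol. With the low modes treated differently one obtains a barrier in free energy (low modes after Grimme, 1 atm) above the separated molecules at ωB97M-V/def2-TZVP//B3LYP-D3(BJ)/def2-SVP in the gas phase that comes to 38.7 kcal/mol. What does the standard state do? At the other standard state there is a barrier in free energy (low modes after Grimme, 1 M) above the separated molecules at ωB97M-V/def2-TZVP//B3LYP-D3(BJ)/def2-SVP in the gas phase that comes to 36.8 kcal/mol.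

From where is the count taken? The two partners form a complex, and from it the same saddle point has a barrier in electronic energy above the complex of the two partners at ωB97M-V/def2-TZVP//B3LYP-D3(BJ)/def2-SVP in the gas phase that comes to 29.7 kcal/mol. How far apart do the two zeros lie at the level of the geometry? There, counted from the complex of the two partners the barrier in electronic energy at B3LYP-D3(BJ)/def2-SVP in the gas phase is 9.1 kcal/mol higher than counted from the separated molecules. The depth of the complex is no sharp number here: in a double-zeta basis close partners borrow each other's basis functions, and that lowers both the complex and the transition state by a few kcal/mol against the separated molecules.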